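The forecaster thought of this pair of ketenes as one molecule attacking the other, with the ring closing afterward along the same path. The step drawn here, read from left to right, is a [2+2] cycloaddition of two ketenes to a 4-alkylidene beta-lactone (the diketene type). Partner A is `[O:3]=[C:7]=CF`, which bears O3 and C7, and partner B is `CO[CH:2]=[C:6]=O`, which bears C2 and C6. Let us read the board slowly, atom by atom, with nothing but the drawings in front of us. C2 is the carbon of partner B that carries the methoxy group, and C6 is the central carbon of that molecule. C7 is the central carbon of partner A, O3 is its oxygen, and the fluorine sits on the carbon bonded to C7. Two bonds form, C2-C7 and C6-O3. C2-C6 drops to a single bond, and C7-O3 drops to a single bond. The drawn product holds a four-membered ring.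

Now we follow the forecaster's line of thought. The forecaster reasoned that the methoxy group should make C2 strongly nucleophilic, but mistook the cause, since it is the ketene oxygen that makes C2 the nucleophilic carbon. It reasoned that the fluorine should leave C7 electrophilic. The forecaster expected O3 to close the ring onto electrophilic C6. The forecaster argued that this match should ease the climb from the complex of the two partners. The forecaster pictured a strongly asynchronous saddle point, with C2-C7 leading and C6-O3 lagging. It judged that one bond would be largely formed and the other only incipient. The forecaster concluded that the saddle point should be central overall, neither reactant-like nor committed to the ring geometry.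

Let us turn to the calculation and begin with distances. The optimised saddle point has C2-C7 at 2.05 Å at the transition state. The forecast of 2.05 Å for C2-C7 is exactly the calculated value and counts as a hit. At the oxygen end, the same structure has C6-O3 at 2.40 Å. The forecast of 2.45 Å for C6-O3 is 0.05 Å longer than the calculated value and counts as a hit. For comparison, the other end of the path has C2-C7 at 1.52 Å at the product end of the path and C6-O3 at 1.40 Å.

Distances alone leave us wanting a second yardstick. Here it is: by bond order is meant the Wiberg bond order in the IAO basis, by charge the IAO charge, at B3LYP-D3(BJ)/def2-SVP. The saddle point carries a bond order of 0.34 for C2-C7 at the transition state and a bond order of 0.12 for C6-O3. The two bonds of the original ketene units stand at a bond order of 1.31 for C2-C6 and a bond order of 1.66 for C7-O3. C2-C7 stands at 34% of its change in bond order, and C6-O3 stands at 11% of its change in bond order. On average the two forming bonds stand at 23% of their change in bond order. The pair of new bonds shows a synchronicity of 0.50 at the transition state. On the look of the saddle point, the blind forecast that the transition state would be central does not hold: this is an early transition state. Along the path the bonds change in one stage, and along the path C2-C7 changes before C6-O3.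

What happens to the charges on the atoms of the oxygen contact? The path opens with -0.26 e on O3 at the reactant end of the path, and the saddle point has -0.42 e on O3 at the transition state. Its carbon counterpart opens with 0.34 e on C6 at the reactant end of the path and reaches 0.45 e on C6 at the transition state.

Before we write any energy on the board, we fix the convention: unless something else is named, an energy here is an electronic energy at ωB97M-V/def2-TZVP on geometries from B3LYP-D3(BJ)/def2-SVP in the gas phase, and a barrier is counted from the complex of the two partners. Two orbital pairings cross between the molecules, and the gap from the HOMO of partner A to the LUMO of partner B at B3LYP-D3(BJ)/def2-SVP, 4.9 eV, is larger than the gap from the HOMO of partner B to the LUMO of partner A at B3LYP-D3(BJ)/def2-SVP, 3.4 eV. How much does it cost to bend each molecule into its saddle-point shape? The electronic distortion energy of partner A at B3LYP-D3(BJ)/def2-SVP in the gas phase, 11.1 kcal/mol, and that of partner B, 10.3 kcal/mol, are about the same. The 11.1 kcal/mol of electronic energy to distort partner A, the 10.3 kcal/mol of electronic energy to distort partner B and the electronic interaction energy of -18.6 kcal/mol between them add up to the barrier of 2.8 kcal/mol in electronic energy above the separated molecules at B3LYP-D3(BJ)/def2-SVP in the gas phase. We can also put a continuum around the pair: going from the gas phase to the SMD (solvation model based on density) continuum model of acetonitrile at B3LYP-D3(BJ)/def2-SVP, in electronic energy, lowers the barrier, counted from the separated molecules, by 1.3 kcal/mol. Taking the step from end to end, the calculation has a -46.8 kcal/mol reaction energy in electronic energy between the minima at the two ends of the path at ωB97M-V/def2-TZVP//B3LYP-D3(BJ)/def2-SVP in the gas phase.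

That leaves the climb itself, the quantity we have been circling all along. The calculation gives a barrier of 8.5 kcal/mol in electronic energy above the complex of the two partners at ωB97M-V/def2-TZVP//B3LYP-D3(BJ)/def2-SVP in the gas phase. The blind forecast of 20.0 kcal/mol for the barrier in electronic energy above the complex of the two partners at ωB97M-V/def2-TZVP//B3LYP-D3(BJ)/def2-SVP in the gas phase lies 11.5 kcal/mol over the calculated value.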